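The hydrogen member: `[CH:9]#[N+:5][S-:3].C[CH:7]=[O:8]>>C[C@@H:7]1[S:3][N:5]=[CH:9][O:8]1`. The trifluoromethyl member: `FC(F)(F)[C:9]#[N+:5][S-:3].C[CH:7]=[O:8]>>C[C@@H:7]1[S:3][N:5]=[C:9](C(F)(F)F)[O:8]1`.

One class holds both reactions shown: taken from left to right as drawn, either one is a 1,3-dipolar cycloaddition of a nitrile sulfide to a carbonyl group.

Acetaldehyde stands on the left-hand side of both the hydrogen member and the trifluoromethyl member, with C7 bearing the methyl group and joined to O8 by a double bond. The other molecule on the left-hand side of each member is a chain of three atoms, C9, N5 and S3, with a triple bond between C9 and N5, a formal positive charge on N5 and a formal negative charge on S3. The right-hand side of each member is one molecule, a five-membered ring that runs from S3 through N5, C9, O8 and C7 back to S3. Two bonds form: C9-O8 and S3-C7. They join the two ends of the chain to the two atoms of the carbonyl group. No pair of atoms loses its bond outright: O8-C7 drops to a single bond, and C9-N5, triple on the left-hand side, is double on the right-hand side. The ring carries no formal charges. The group that is changed stands on C9: a hydrogen atom in the hydrogen member, a trifluoromethyl group in the trifluoromethyl member. On both sides it is attached directly to C9, an atom whose bonds change.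

The structures of reactants and products were optimised once, at B3LYP-D3(BJ)/def2-SVP, and both levels use them; only the level changes; the reaction energies stay electronic and in the gas phase; one definition serves both members: right-hand side less left-hand side, taken between the separate, relaxed molecules of the two sides; lower means further towards the negative; at 1.0 kcal/mol or less apart, two reaction energies are too close to call. At B3LYP/def2-SVP the hydrogen member shows a reaction energy of -30.8 kcal/mol, the trifluoromethyl member one of -33.5 kcal/mol, so that the trifluoromethyl member lies 2.7 kcal/mol lower. Taken at B3LYP-D3(BJ)/def2-SVP, the reaction energy is -35.6 kcal/mol in the hydrogen member's case and -39.1 kcal/mol in the trifluoromethyl member's: a difference of 3.5 kcal/mol, and the trifluoromethyl member lies lower. The difference, the trifluoromethyl member's reaction energy less the hydrogen member's, is itself a reaction energy: that of a formal exchange, the trifluoromethyl member's reaction run forwards and the hydrogen member's run backwards. The shifts from B3LYP/def2-SVP to B3LYP-D3(BJ)/def2-SVP are -4.8 kcal/mol (the hydrogen member) and -5.6 kcal/mol (the trifluoromethyl member); the difference was -2.7 kcal/mol and becomes -3.5 kcal/mol: a change of 0.8 kcal/mol. In this class, where 38 pairs of 36 reactions are counted, this change of level shifts a reaction energy by 7.3 kcal/mol and the difference within a pair by 0.8 kcal/mol, median sizes; in eight pairs out of ten the difference changes by at most 1.2 kcal/mol; of 29 pairs with a lower member at B3LYP/def2-SVP, that member is still the lower at B3LYP-D3(BJ)/def2-SVP in 29, the other one in none, and the call is too close in none; this pair was itself counted for the class. If a further pair from the class is to be judged, the difference at B3LYP-D3(BJ)/def2-SVP can be put equal to the one at B3LYP/def2-SVP, a rule that is off by 1.2 kcal/mol or less eight times out of ten; in 29 of the 29 ranked pairs the lower member stays the same; for a single reaction energy the median shift is 7.3 kcal/mol: at least twice a difference's 0.8 kcal/mol; the 1.2 kcal/mol reflects how the differences scatter, not how accurate either level is. Carried over unchanged, this pair's difference would be off by 0.8 kcal/mol, within the 1.2 kcal/mol allowed; at B3LYP/def2-SVP as at B3LYP-D3(BJ)/def2-SVP, the lower reaction energy belongs to the trifluoromethyl member.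

How often such an estimate holds was counted on some computed cases of the class; for further cases it may hold less often.

B3LYP-D3(BJ)/def2-SVP puts the reaction energies too high: on the same geometries ωB97M-V/def2-TZVP gives -42.4 kcal/mol for the hydrogen member and -48.4 kcal/mol for the trifluoromethyl member.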